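Here is the step, `COC(=O)[c:8]1[n:2][n:1][n:9](-c2ccc(Cl)cc2)[n:5]1>>COC(=O)[C:8]#[N+:5][N-:9]c1ccc(Cl)cc1.[N:2]#[N:1]`, and you start with what hangs on the ring on the left. C8, the one carbon in that ring, carries a methyl ester group through the carbonyl carbon, which gives C8 three neighbours: that carbon, N2 and N5. N9 also has three neighbours: N1, N5 and the carbon of a phenyl ring with a chlorine atom para to N9. And N1, N2 and N5? They carry no group at all.

The step drawn here, read from left to right, is a loss of dinitrogen from a 2-substituted tetrazole to a nitrile imine.

What is the molecule on the left? It is a single five-membered ring of one carbon and four nitrogens, with the atoms in the order C8, N2, N1, N9, N5. What stands on the right? There are two molecules. One is dinitrogen, `[N:2]#[N:1]`, made of N1 and N2. The other is `COC(=O)[C:8]#[N+:5][N-:9]c1ccc(Cl)cc1`, a chain of C8, N5 and N9 with the ester group at one end and the chlorophenyl ring at the other.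

Which bonds are gone? C8-N2 breaks and N9-N1 breaks. Both belong to the ring, so the ring opens. Which bonds are new? No two atoms that stand apart on the left are joined on the right. C8-N5 and N1-N2 are ring bonds on the left, and on the right each is drawn as a triple bond. What about the formal charges? The left side has none, while on the right N5 bears a formal plus charge and N9 a formal minus charge.

Reaction energies are differences between the separate, relaxed molecules of the two sides; one set of geometries, optimised at B3LYP-D3(BJ)/def2-SVP, serves both levels; the energies are electronic, in the gas phase. From B3LYP/def2-SVP to B3LYP-D3(BJ)/def2-SVP this step's reaction energy goes from 13.8 kcal/mol to 17.5 kcal/mol: a shift of +3.7 kcal/mol. In this class, with 274 steps counted, the same change of level shifts the reaction energy by +3.6 kcal/mol in the median, by +2.9 kcal/mol to +4.3 kcal/mol in eight of ten; among those counted, this step lies inside that span. For a further step in this class, the reaction energy at B3LYP-D3(BJ)/def2-SVP is estimated as the one at B3LYP/def2-SVP plus 3.6 kcal/mol, allowing 0.7 kcal/mol, as far as that span reaches from the median; what the margin covers is the shift's spread among the counted steps, not the error of either level. For this step the rule yields 13.8 kcal/mol plus 3.6 kcal/mol, that is 17.4 kcal/mol; the calculation at B3LYP-D3(BJ)/def2-SVP has 17.5 kcal/mol, a gap of 0.1 kcal/mol, inside the margin.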